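Two bonds have to be made in `[CH2:1]=[S+:9][O-:7].C[C:3]#[C:6]c1cccc([N+](=O)[O-])c1>>C[C:3]1=[C:6](c2cccc([N+](=O)[O-])c2)[O:7][S:9][CH2:1]1`: C1-C3 and O7-C6. No atom has to leave, and every atom of both reactants ends up in the product. C1-S9 drops to a single bond, and C3-C6 goes from a triple bond to a double bond. S9-O7 is drawn as a single bond on both sides of the arrow. One reactant, `[CH2:1]=[S+:9][O-:7]`, is a chain of three heavy atoms: the methylene carbon C1 is doubly bonded to S9, which carries a formal positive charge and is joined to O7, which carries a formal negative charge. The two ends of that chain, C1 and O7, take up the new bonds, and S9 between them takes none. The other reactant, `C[C:3]#[C:6]c1cccc([N+](=O)[O-])c1`, is an internal alkyne: C3 bears a methyl group, and C6 bears an aryl ring with a nitro group in the meta position. Each alkyne carbon takes one new bond. The ends of the chain can meet the alkyne carbons in two orientations. In the drawn product, C1 is joined to the methyl-bearing carbon C3 and O7 to the aryl-bearing carbon C6. That product, `C[C:3]1=[C:6](c2cccc([N+](=O)[O-])c2)[O:7][S:9][CH2:1]1`, is a ring of five atoms as drawn: C1, C3, C6, O7 and S9, in that order around the ring. C3 and C6 share the one double bond of the ring, with the methyl group still on C3 and the aryl group still on C6. S9 is bonded to O7 and C1, and neither S9 nor O7 bears a formal charge in the product. The nitro group stands on the aryl ring as before, and none of its bonds changes. At the transition state the reacting atoms C1, C3, C6, O7 and S9 form a ring of five atoms.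

Energies are electronic, at B3LYP-D3(BJ)/def2-SVP; the barrier is counted from the complex of the two partners; each number in a solvent rests on single points at the gas-phase geometries and is set against the gas phase; 0.5 kcal/mol or less counts as about the same. The calculation finds a barrier of 20.1 kcal/mol in the gas phase for this step. In acetonitrile the conductor-like model lowers the barrier by 0.1 kcal/mol and SMD lowers it by 0.9 kcal/mol: the first counts as about the same as in the gas phase. In toluene the conductor-like model leaves the barrier unchanged to the tenth of a kcal/mol and SMD lowers it by 0.7 kcal/mol: the first counts as about the same as in the gas phase. Acetonitrile and toluene leave the barrier about where the other does, 0.1 kcal/mol apart, both in the conductor-like model. The charges are IAO charges. The labelled atoms are the methylene carbon C1, the alkyne carbons C3 and C6, and S9 and O7 of the chain: C1-C3 and O7-C6 form at them, C1-S9 drops to a single bond, C3-C6 goes from a triple bond to a double bond, and S9-O7 is drawn single on both sides. The labelled atoms bear 0.42 e less charge, whatever its sign, at the transition state than at the reactant end of the path. Take 100 steps computed alike whose labelled atoms bear over 0.10 e less charge, signs aside, at the transition state: acetonitrile in the conductor-like model lowers the barrier in 31 of them, leaves it about the same in 35 and raises it in 34; this step is among the 35 with about the same barrier; in SMD acetonitrile lowers this step's barrier. This step's gas-phase barrier is better taken from ωB97M-V/def2-TZVP, which on the same geometries gives 27.3 kcal/mol.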